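I start from the drawn step, `C/[CH:9]=[CH:8]/[C:6](C)(O)[OH:1]>>C[CH:9]([OH:1])/[CH:8]=[C:6](\C)O`. C9-O1 forms and C6-O1 breaks. C9-C8 drops to a single bond and C6-C8 rises to a double bond. O1 is bonded to C6 in the reactant and to C9 in the product, with C8 between them. C6 carries a methyl group and two hydroxyl groups in the reactant, and it keeps the methyl group and one hydroxyl group in the product. C9 carries its methyl group on both sides.

I commit to the picture of the path now. One saddle point lies between two minima, and at that saddle point the reacting atoms O1, C6, C8 and C9 form a ring of four atoms. The saddle point and the minima on both sides were optimised at B3LYP-D3(BJ)/def2-SVP, in gas phase. Every other level here is a single point on those geometries.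

Three questions stand open. How high is this barrier at each level? How far does the number differ from level to level? What energy lies between the two ends of the path?

I need my convention before I write any energy: barriers are counted from the minimum at the reactant end of the path; unless something else is named they are given in electronic energy, in the gas phase, at B3LYP-D3(BJ)/def2-SVP.

I take the shifts before the barriers. What does going to M06-2X/def2-TZVP do? Set against B3LYP-D3(BJ)/def2-SVP, M06-2X/def2-TZVP//B3LYP-D3(BJ)/def2-SVP raises the barrier, counted from the minimum at the reactant end of the path, by 5.4 kcal/mol, both in electronic energy in the gas phase. What does going to ωB97M-V/def2-TZVP do? Set against B3LYP-D3(BJ)/def2-SVP, ωB97M-V/def2-TZVP//B3LYP-D3(BJ)/def2-SVP moves the barrier, counted from the minimum at the reactant end of the path, by 0.7 kcal/mol, which counts as about the same, both in electronic energy in the gas phase.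

Now I write the barriers themselves, one level after another. On the geometries optimised at B3LYP-D3(BJ)/def2-SVP, the saddle point's and those of the minima on both sides, the barrier in electronic energy above the minimum at the reactant end of the path in the gas phase comes to 64.5 kcal/mol at B3LYP-D3(BJ)/def2-SVP, 69.9 kcal/mol at M06-2X/def2-TZVP and 65.3 kcal/mol at ωB97M-V/def2-TZVP.

The ends of the path remain. I hold the two structures side by side again, the reactant with both hydroxyl groups on C6 and the product with O1 on C9. The step comes with a 6.0 kcal/mol reaction energy in electronic energy between the minima at the two ends of the path at B3LYP-D3(BJ)/def2-SVP in the gas phase. The first single point carries a 6.7 kcal/mol reaction energy in electronic energy between the minima at the two ends of the path at M06-2X/def2-TZVP//B3LYP-D3(BJ)/def2-SVP in the gas phase. The second single point carries a 6.7 kcal/mol reaction energy in electronic energy between the minima at the two ends of the path at ωB97M-V/def2-TZVP//B3LYP-D3(BJ)/def2-SVP in the gas phase.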